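Student: In `CC[C:9]1=[CH:4][CH2:2][N:3]=[N:6][C@@H:1]1c1ccccc1>>CC/[C:9]([CH:4]=[CH2:2])=[CH:1]/c1ccccc1.[N:3]#[N:6]`, which bonds have to be made and which broken, and between which atoms?

Tutor: The bonds to break are C2-N3 and C1-N6, and what is made is extra bond order between atoms already joined. The step drawn here, read from left to right, is a retro-Diels-Alder loss of dinitrogen from a 3,6-dihydropyridazine to a diene. The reactant is a ring of six atoms, running C1, N6, N3, C2, C4, C9 and back to C1. N3 and N6 are joined by a double bond, and C4 and C9 by another. C1 is a stereocentre carrying a hydrogen and a phenyl group. C2 is a methylene group bonded to N3, C4 carries one hydrogen, and C9 carries an ethyl group. Two molecules come out of this one ring. N6-N3 rises to a triple bond, and those two nitrogens make up the dinitrogen. The other product is an open-chain diene: C2-C4 rises to a double bond, C9-C1 rises to a double bond, and C4-C9 drops to a single bond. In the diene as drawn, the phenyl group on C1 and the ethyl group on C9 stand on opposite sides of the C9-C1 double bond.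

All barriers rest on electronic energies from B3LYP-D3(BJ)/def2-SVP; nothing was optimised in a solvent model: the gas-phase geometries are kept, and the energy in such a model is computed on them as they are; the zero of every barrier is the reactant at its lowest located minimum. For this step a barrier of 12.7 kcal/mol in a conductor-like polarizable continuum model of acetonitrile stands beside one of 13.2 kcal/mol in the SMD (solvation model based on density) continuum model of acetonitrile: the change of model shifts the barrier by +0.5 kcal/mol. In the class as counted, 345 steps, the same change of model shifts the barrier by +0.7 kcal/mol in the median, and by +0.5 kcal/mol to +0.9 kcal/mol in eight of ten; this step is one of the counted; it lies at the lower edge of that span. Where a further step of this class comes in, add 0.7 kcal/mol to the value in the conductor-like model of acetonitrile, and the result estimates that step's barrier in the SMD model of acetonitrile, plus or minus 0.2 kcal/mol (so far does the span reach from its median); what the margin covers is the shift's spread among the counted steps, not a model's error. On the present step 12.7 kcal/mol plus 0.7 kcal/mol comes out at 13.4 kcal/mol; the calculation in the SMD model of acetonitrile gives 13.2 kcal/mol, a distance of 0.2 kcal/mol, inside the margin; without the 0.7 kcal/mol of the rule the gap is 0.5 kcal/mol.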